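`C=C/[N:2]=[CH:1]\[C:9](N)=O`

C9-N2 has to be made and C9-C1 has to be broken in `C=C/[N:2]=[CH:1]\[C:9](N)=O>>[H]/[C-:1]=[N+:2](/C=C)[C:9](N)=O`. The class of this step gathers steps that start from one molecule, drawn from two public data sets and recomputed alike, in each of which, as here, a carbon-nitrogen bond forms and a carbon-carbon bond breaks. For the class it counts which bonds change and which of them share an atom, nothing else in the molecule; no member has more than 10 non-hydrogen atoms. Reading the reactant for my own notes: it is one neutral, open-chain molecule with no ring anywhere. Its spine is an imine, with N2 and C1 sharing a double bond. N2 has a vinyl group as its one substituent. C1 has one hydrogen and C9. C9 is the carbon of a primary amide group, so it bears a carbonyl oxygen and an amino group. The atom that changes partner is C9, and the two partners are neighbours: C9 shifts across the imine double bond, from C1 to N2. Only one heavy group moves, and nothing else joins or leaves the molecule. The product is open-chain as well and neutral overall, but it has two formal charges. New in it is the C9-N2 bond. N2 now bears the vinyl group and the amide carbon, stays double-bonded to C1 and has a formal plus charge. C1 now bears just its hydrogen and N2, and has a formal minus charge. Electronic energies in the gas phase, barriers from the minimum at the reactant end of the path; both levels on geometries from B3LYP-D3(BJ)/def2-SVP. This step's barrier reads 96.4 kcal/mol at B3LYP-D3(BJ)/def2-SVP and 92.0 kcal/mol at ωB97M-V/def2-TZVP, a move by -4.4 kcal/mol. In its class, 297 steps computed alike, the same change comes to -1.9 kcal/mol in the median and to between -5.2 kcal/mol and +5.7 kcal/mol in eight of ten: this step lies inside that span. A median move of -1.9 kcal/mol is less than the scatter around it: the allowance counts for more than the median; what carries over to a next step computed alike is the barrier at B3LYP-D3(BJ)/def2-SVP plus the class's median, with an allowance of 7.6 kcal/mol, as an estimate of the barrier at ωB97M-V/def2-TZVP: the sum lay that near in eight of ten or more of the steps counted. This step itself: 96.4 kcal/mol at B3LYP-D3(BJ)/def2-SVP against 92.0 kcal/mol at ωB97M-V/def2-TZVP, 4.4 kcal/mol apart; with the median added 94.5 kcal/mol, 2.5 kcal/mol apart: within the allowance. This step is itself among the 297 steps counted.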